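`[cH:7]1[cH:5][cH:3][n:6][n:4][cH:11]1.CC[C:1](C(=O)OC)=[CH2:9]>>CC[C@@:1]1(C(=O)OC)[C@@H:11]2[CH:7]=[CH:5][C@@H:3]([N:6]=[N:4]2)[CH2:9]1`

`[cH:7]1[cH:5][cH:3][n:6][n:4][cH:11]1.COC(=O)[C:1](SC)=[CH2:9]>>COC(=O)[C@:1]1(SC)[C@@H:11]2[CH:7]=[CH:5][C@@H:3]([N:6]=[N:4]2)[CH2:9]1`

The two reactions shown share their class: either one, taken from left to right as drawn, is a Diels-Alder reaction of an azine with an alkene or allene.

One change between the two structures: C1 of the alkene carries an ethyl group in the ethyl member and a methylthio group, attached through sulfur, in the methylthio member. Left-hand side of each: two separate molecules. One is the six-membered ring of four carbons and two neighbouring nitrogens (C3, C5, C7, C11, N4, N6). The other is the alkene, with its methylene end C9 double-bonded to C1, and C1 also bearing the methyl ester group. Right-hand side of each: one bicyclic molecule. Two bonds form, the same two in both members: C3-C9 and C11-C1. They bridge the old ring through C9 and C1, with C3 and C11 as the bridgeheads. Nothing comes apart completely, but C9-C1 drops to a single bond. Inside the ring, C3-N6, N4-C11, C5-C3 and C7-C11 each drop to a single bond, N6-N4 rises to a double bond, and C7-C5 rises to a double bond. Note for later: the changed group sits directly on C1 on both sides, on an alkene carbon at the left and on a ring carbon bonded to C9 and C11 at the right, so it is on an atom whose bonds change.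

One definition serves both members: right-hand side less left-hand side, taken between the separate, relaxed molecules of the two sides; what is compared throughout is the electronic reaction energy in the gas phase; the same structures, those optimised at B3LYP-D3(BJ)/def2-SVP, are used at both levels; reaction energies are ranked with their signs, the more negative being the lower, and not ranked at 1.0 kcal/mol or less apart.

The reaction energies at B3LYP/def2-SVP are 3.9 kcal/mol (the ethyl member) and 5.1 kcal/mol (the methylthio member): the ethyl member is lower in reaction energy by 1.2 kcal/mol.

At B3LYP-D3(BJ)/def2-SVP the ethyl member shows a reaction energy of -7.1 kcal/mol, the methylthio member one of -6.5 kcal/mol; neither is named as the lower, since 0.6 kcal/mol is too close to call.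

On paper, the methylthio member's reaction forwards and the ethyl member's backwards add up to an exchange, whose energy is the methylthio member's reaction energy less the ethyl member's.

On going from B3LYP/def2-SVP to B3LYP-D3(BJ)/def2-SVP the reaction energy of the ethyl member shifts by -11.0 kcal/mol, the one of the methylthio member by -11.6 kcal/mol: the difference goes from +1.2 kcal/mol to +0.6 kcal/mol, a change of 0.6 kcal/mol.

The count for this class covers 319 pairs built from 277 reactions: this change of level shifts a reaction energy by 10.3 kcal/mol and the difference within a pair by 1.0 kcal/mol, median sizes; in eight pairs out of ten the difference changes by at most 2.0 kcal/mol; 261 pairs can be ranked at B3LYP/def2-SVP, and at B3LYP-D3(BJ)/def2-SVP the ranking is unchanged in 209, reversed in 1 and lost, as too close, in 51; this pair was itself counted for the class.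

On a further pair from this class, the difference at B3LYP-D3(BJ)/def2-SVP can be put equal to the one at B3LYP/def2-SVP, a rule that is off by 2.0 kcal/mol or less eight times out of ten; the lower member stays the lower in 209 of 261 pairs that can be ranked; for a single reaction energy the median shift is 10.3 kcal/mol: at least twice a difference's 1.0 kcal/mol; the counts compare one setting with the other and give no verdict on either level.

Held against that rule, this pair's difference changes by 0.6 kcal/mol, within the rule's 2.0 kcal/mol; and a ranking is possible at B3LYP/def2-SVP (the ethyl member lower) but not at B3LYP-D3(BJ)/def2-SVP.

How often such an estimate holds was counted on some computed cases of the class; for further cases it may hold less often.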